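Which bonds have to be made and broken in `CO[CH2:5][C:3]1([N+:9](=[O:8])[O-:4])CCCC1>>CO[CH:5]=[C:3]1CCCC1.[N:9](=[O:8])[OH:4]`?

As drawn, from left to right, this step is a five-centre loss of nitrous acid from a nitroalkane.

Three drawn bonds change: H5-O4 forms, and H5-C5 and C3-N9 break. Each of the three belongs to one molecule, the reactant `COCC1([N+](=O)[O-])CCCC1`.

What sits at the reacting atoms? The reactant is a cyclopentane, and C3 is one of the five ring carbons. Outside the ring, C3 bears the nitro group through N9 and the methoxymethyl group through C5, and it carries no hydrogen. C5 is a methylene carbon between C3 and the methoxy oxygen, and H5 is one of its two hydrogens. N9 bears the positive formal charge, with O8 drawn double and O4 drawn single. O4 bears the negative formal charge, and it lies three bonds from C5, along C3 and N9.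

What is new in the products? In `CO[CH:5]=[C:3]1CCCC1`, C5-C3 rises to a double bond, and C5 now bears a single hydrogen. C3 now bears no nitrogen. The second product, `[O:8]=[N:9][OH:4]`, is uncharged: O4 now bears the former H5, and the formal charges on N9 and O4 are gone.

Both barriers count from the reactant at its lowest located minimum, at B3LYP-D3(BJ)/def2-SVP, with geometries and harmonic frequencies of that level, as an ideal gas at 298.15 K and 1 atm; in this class one molecule passes through the saddle point. To reach a free energy of activation the electronic barrier is corrected for zero-point energy, for thermal enthalpy and, through minus the temperature times its change, for entropy. This step's barrier: 43.1 kcal/mol in electronic energy, 37.6 kcal/mol in free energy; the correction is -5.5 kcal/mol. -0.4 kcal/mol is the entropy term by itself: translation and nearly all rotation of the single molecule carry through to the saddle point unchanged.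

The median of the corrections over 94 counted steps of this class is -5.3 kcal/mol; between -6.4 kcal/mol and -4.5 kcal/mol lie four of five; the step told here lies inside that range. Take 5.3 kcal/mol off a further step's electronic barrier to estimate its barrier in free energy; of the class's counted steps at least four in five lay within the margin, 1.1 kcal/mol. Checked on this step itself: 37.8 kcal/mol from the rule, 37.6 kcal/mol from the calculation, a distance of 0.2 kcal/mol, inside the margin.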